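What can be trusted before any number arrives? Only the drawing: `CC(=O)[CH:3]=[N+:8]=[N-:1].c1ccc([C:2]#[CH:7])nc1>>CC(=O)[C@H:3]1[N:8]=[N:1][C:2](c2ccccn2)=[CH:7]1`. The diazo carbon C3 carries the acetyl group and one hydrogen, and N8 joins it to the terminal N1. On the alkyne, C2 bears the pyridyl ring and C7 bears one hydrogen. What must change? C3-C7 forms and N1-C2 forms, so a ring closes that holds C3, N8, N1, C2 and C7. The triple bond C7-C2 drops to a double bond, and the double bond C3-N8 drops to a single bond. As drawn, from left to right, this step is a 1,3-dipolar cycloaddition of a diazo compound to an alkyne. In the optimised transition state the reacting atoms form a ring of five atoms, and the acetyl group is s-trans.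

What could the structures alone suggest? The forecaster reasoned that the acetyl group pulls electron density out of the diazo unit. It thought the pyridyl ring would leave the alkyne poorly activated as well. The forecaster judged the electronic match of the partners to be moderate. A barrier above that of an unsubstituted diazo compound adding to an alkyne would then be expected. The forecaster reasoned that forming two new sigma bonds should give a clearly exothermic reaction.

Before any barrier can mean something, its terms have to be fixed: energies are given in electronic energy at ωB97M-V/def2-TZVP//B3LYP-D3(BJ)/def2-SVP in the gas phase and a barrier is counted from the separated molecules, unless something else is named. How high is the saddle point? The step has a barrier of 16.5 kcal/mol in electronic energy above the separated molecules at ωB97M-V/def2-TZVP//B3LYP-D3(BJ)/def2-SVP in the gas phase. The blind forecast of 17.0 kcal/mol for the barrier in electronic energy above the separated molecules at ωB97M-V/def2-TZVP//B3LYP-D3(BJ)/def2-SVP in the gas phase lies 0.5 kcal/mol over the calculated value and counts as a hit.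

Must the count start at the separated pair? The partners also form a complex, and from that minimum the step has a barrier of 23.5 kcal/mol in electronic energy above the complex of the two partners at ωB97M-V/def2-TZVP//B3LYP-D3(BJ)/def2-SVP in the gas phase. How far apart do the two zeros lie? Counted from the complex of the two partners the barrier in electronic energy at B3LYP-D3(BJ)/def2-SVP in the gas phase is 9.5 kcal/mol higher than counted from the separated molecules. Keep basis-set superposition in mind: with a double-zeta basis, partners that sit close use each other's basis functions, so the complex and the saddle point both come out a few kcal/mol too low relative to the separated molecules.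

Does the barrier stay put when the geometries stay fixed and the level changes? Set side by side, the barrier in electronic energy above the separated molecules in the gas phase, always with the saddle point and the minima on both sides as optimised at B3LYP-D3(BJ)/def2-SVP, comes to 12.8 kcal/mol at B3LYP-D3(BJ)/def2-SVP, 18.3 kcal/mol at M06-2X/def2-TZVP, 13.9 kcal/mol at PBE0-D3(BJ)/def2-TZVP and 16.5 kcal/mol at ωB97M-V/def2-TZVP. Against the level of the geometry, from B3LYP-D3(BJ)/def2-SVP to M06-2X/def2-TZVP//B3LYP-D3(BJ)/def2-SVP the barrier, counted from the separated molecules, rises by 5.5 kcal/mol; both barriers are in electronic energy in the gas phase. The second comparison runs the same way: from B3LYP-D3(BJ)/def2-SVP to PBE0-D3(BJ)/def2-TZVP//B3LYP-D3(BJ)/def2-SVP the barrier, counted from the separated molecules, rises by 1.1 kcal/mol; both barriers are in electronic energy in the gas phase.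

Where does the step lead? The path has a reaction energy of -41.6 kcal/mol in electronic energy between the minima at the two ends of the path at ωB97M-V/def2-TZVP//B3LYP-D3(BJ)/def2-SVP in the gas phase. The geometry's own level gives a reaction energy of -36.0 kcal/mol in electronic energy between the minima at the two ends of the path at B3LYP-D3(BJ)/def2-SVP in the gas phase. The separated sides show a reaction energy of -53.0 kcal/mol in electronic energy between the separate, relaxed molecules of the two sides at ωB97M-V/def2-TZVP//B3LYP-D3(BJ)/def2-SVP in the gas phase. The blind forecast of -42.0 kcal/mol for the reaction energy in electronic energy between the separate, relaxed molecules of the two sides at ωB97M-V/def2-TZVP//B3LYP-D3(BJ)/def2-SVP in the gas phase lies 11.0 kcal/mol over the calculated value.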